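What sits on the reacting atoms? One partner, `CC(=O)[N-:7]/[N+:5](C)=[N:1]/C`, is an open chain of three nitrogens. N7 at one end bears an acetyl group and a formal negative charge, N5 in the middle bears a methyl group and a formal positive charge, and N1 at the other end bears a methyl group and is joined to N5 by a double bond. The other partner, `CO/[CH:8]=[CH:9]/C`, has a carbon-carbon double bond between C8 and C9. C8 bears a methoxy group and one hydrogen, and C9 bears a methyl group and one hydrogen.

What does the drawing say happens? The reaction reads `CC(=O)[N-:7]/[N+:5](C)=[N:1]/C.CO/[CH:8]=[CH:9]/C>>CO[C@H:8]1[N:7](C(C)=O)[N:5](C)[N:1](C)[C@@H:9]1C`. Nothing leaves: every atom of both partners stands in the product, and no hydrogen changes place.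

Which end of the chain meets which carbon? The labels settle that. N7 joins C8, and N1 joins C9. The nitrogen with the acetyl group thus ends up beside the carbon with the methoxy group, and the ring atoms N1 and C9, each bearing a methyl group, stand next to each other.

What does the product look like? Its ring has five atoms: C8, N7, N5, N1 and C9 in that order, with C9 bonded back to C8. The ring holds three nitrogens in a row and two carbons. All its ring bonds are single, and the formal charges of the chain are gone. C8 and C9 each carry four different groups, so the product has two stereocentres, both drawn with a definite configuration.

How many bonds form? Two: N1-C9 and N7-C8, both in the same step. At the saddle point the reacting atoms form a ring of five atoms, and the shape is endo. Endo and exo go by the alkene's methyl group here, and not by its ether group.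

No structure was relaxed in a solvent: each number there rests on single points at the gas-phase geometries and is set against the gas phase; energies are electronic, at B3LYP-D3(BJ)/def2-SVP, the barrier counted from the complex of the two partners; 0.5 kcal/mol or less counts as about the same. For this ring closure the calculation gives a barrier of 15.4 kcal/mol in the gas phase.

Acetonitrile raises the barrier by 1.2 kcal/mol in the conductor-like model and raises it by 1.2 kcal/mol in SMD. Toluene raises the barrier by 0.7 kcal/mol in the conductor-like model and leaves it unchanged to the tenth of a kcal/mol in SMD: the second counts as about the same as in the gas phase. Between the two solvents in the conductor-like model the barrier differs by 0.5 kcal/mol, which counts as about the same.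

Charges are IAO charges. The labelled atoms are the three chain nitrogens N1, N5 and N7 and the two alkene carbons C8 and C9: N1-C9 and N7-C8 form, N1-N5 and C9-C8 each drop to a single bond, and N5-N7 is drawn single on both sides. Signs aside, the labelled atoms bear 0.24 e less charge at the transition state than at the reactant end of the path. Of every 100 steps computed alike whose labelled atoms bear over 0.10 e less charge, signs aside, at the transition state, acetonitrile in the conductor-like model lowers the barrier in 31, leaves it about the same in 35 and raises it in 34: this step is one of the 34 with the higher barrier; in SMD acetonitrile raises this step's barrier.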